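Two new carbon-carbon bonds have to appear in this step, so which of them is actually being made at the transition state? The drawing is `O=[C:7]=[C:6](Cl)Cl.CC[C:2]#[C:1]C(F)(F)F>>CC[C:2]1=[C:1](C(F)(F)F)[C:7](=O)[C:6]1(Cl)Cl`. The step drawn here, read from left to right, is a [2+2] cycloaddition of a ketene with an alkyne to a cyclobutenone. Partner A is `O=[C:7]=[C:6](Cl)Cl`, which bears C6 and C7, and partner B is `CC[C:2]#[C:1]C(F)(F)F`, which bears C1 and C2.

Start with what sits on the reacting atoms. In partner A, C7 carries the oxygen and C6 carries both chlorines. In partner B, C2 carries the ethyl group and C1 carries the trifluoromethyl group. The product ties the oxygen-bearing C7 to C1 and the chlorine-bearing C6 to C2. C6-C2 and C7-C1 are the bonds that form. C6-C7 drops to a single bond, and C1-C2 ends up as the ring's double bond. The product is a ring of four carbons with a ketone in it.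

That leaves plain questions. Do the two new bonds grow in step, or does one get going on its own? Which partner hands over electrons? How high is the climb, and where does the step end?

Look at the contacts first. The optimised structure has 2.91 Å for C6-C2 and 1.87 Å for C7-C1 at the transition state. For scale, the path ends with C6-C2 at 1.52 Å at the product end of the path and C7-C1 at 1.49 Å.

To turn distance into progress, the bond orders are of Wiberg's kind, in the IAO basis and the charges are IAO charges, at B3LYP-D3(BJ)/def2-SVP. The bond order of C6-C2 at the transition state, 0.08, is smaller than that of C7-C1, 0.42. C6-C2 has covered 8% of the way to its product bond order at the transition state, while C7-C1 has covered 41% of the way to its product bond order. C7-C1 is further along than C6-C2 at the transition state. The step has a synchronicity of 0.34 at the transition state.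

Have the old bonds given way yet? The same structure has a C6-C7 bond order of 1.48 at the transition state and a C1-C2 bond order of 2.35. Where does that put it on the path? The two forming bonds have made 25% of their change in bond order on average, and the saddle point is early.

Now the electrons. Partner B has given up 0.24 e of charge at the transition state, and partner A has taken up 0.24 e of charge at the transition state. At C7 the calculation runs from 0.42 e on C7 at the reactant end of the path to 0.31 e on C7 at the transition state.

Then comes the cost, which is what decides the conditions a chemist reaches for. Unless the sentence names something else, read every energy as electronic energy at ωB97M-V/def2-TZVP on geometries from B3LYP-D3(BJ)/def2-SVP in the gas phase and every barrier as measured from the complex of the two partners. The calculation gives a 20.3 kcal/mol barrier at ωB97M-V/def2-TZVP//B3LYP-D3(BJ)/def2-SVP in the gas phase, in electronic energy, above the complex of the two partners. The step closes with a reaction energy of -53.3 kcal/mol at ωB97M-V/def2-TZVP//B3LYP-D3(BJ)/def2-SVP in the gas phase, in electronic energy, between the minima at the two ends of the path.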